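I look at `FC(F)(F)[C:9]#[N+:7][S-:2].FC(F)(F)[C:1]#[CH:3]>>FC(F)(F)[c:9]1[n:7][s:2][cH:3][c:1]1C(F)(F)F`.

The forecaster thought of stored energy straight away. The forecaster judged the molecule on the left to be high in energy and weakly bound. It thought the ring on the right would be a great sink for that energy.

The step drawn here, read from left to right, is a 1,3-dipolar cycloaddition of a nitrile sulfide to an alkyne.

I sort the atoms before going on. Partner A is `FC(F)(F)[C:9]#[N+:7][S-:2]`, which bears S2, N7 and C9, and partner B is `[CH:3]#[C:1]C(F)(F)F`, which bears C1 and C3. S2 ends the chain on one side and C9 ends it on the other. N7 stands between them. C9 bears a trifluoromethyl group. C1 bears one as well, and C3 bears a hydrogen. C9-C1 forms. S2-C3 forms. The product on the right is a five-membered ring.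

What should the saddle point look like? The forecaster reasoned that the step would be strongly exothermic. It reasoned that the transition state should then lie early, with both forming bonds still long.

What about the two contacts? The forecaster reasoned that a finished sulfur-carbon bond would be much longer than a carbon-carbon bond. It concluded that the two contacts should be similar in absolute distance, with S2-C3 a little longer than C9-C1.

How high should the climb be? The forecaster assumed that a trifluoromethyl group on each partner would make both partners electron-poor. It reasoned that this mismatch should blunt the donor-acceptor interaction and push the barrier up. The forecaster thought that partner A should still be intrinsically reactive. It expected an entropic penalty as well, with two molecules losing their separate freedom of motion.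

I commit to that line of thought and turn to the calculation. The level is ωB97M-V/def2-TZVP//B3LYP-D3(BJ)/def2-SVP in the gas phase and the energies are given in free energy (low modes after Grimme, 1 M), unless something else is named; a barrier is counted from the separated molecules.

I begin with the two ends of the reaction. The step has a reaction energy in free energy (low modes after Grimme, 1 M) between the separate, relaxed molecules of the two sides at ωB97M-V/def2-TZVP//B3LYP-D3(BJ)/def2-SVP in the gas phase that comes to -85.9 kcal/mol.

Next, the cost of reaching the saddle point. The electronic distortion energy of partner A at B3LYP-D3(BJ)/def2-SVP in the gas phase, 9.1 kcal/mol, is larger than that of partner B, 7.1 kcal/mol. Against those two costs stands an electronic interaction energy of -14.3 kcal/mol between the two distorted partners at the transition state at B3LYP-D3(BJ)/def2-SVP in the gas phase.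

Now the climb, starting from the electronic picture. Next comes a 2.0 kcal/mol barrier in electronic energy above the separated molecules at B3LYP-D3(BJ)/def2-SVP in the gas phase.

What does a continuum do to that climb? Going from the gas phase to the SMD (solvation model based on density) continuum model of acetonitrile at B3LYP-D3(BJ)/def2-SVP, in electronic energy, raises the barrier, counted from the separated molecules, by 1.5 kcal/mol. Going from the gas phase to the SMD (solvation model based on density) continuum model of toluene at B3LYP-D3(BJ)/def2-SVP, in electronic energy, raises the barrier, counted from the separated molecules, by 1.2 kcal/mol.

I move on to free energy, taking the methods one by one. The barrier in free energy (low modes after Grimme, 1 M) above the separated molecules in the gas phase, always with the saddle point and the minima on both sides as optimised at B3LYP-D3(BJ)/def2-SVP, comes to 13.4 kcal/mol at B3LYP-D3(BJ)/def2-SVP, 16.5 kcal/mol at B3LYP-D3(BJ)/def2-TZVP, 18.8 kcal/mol at ωB97X-D/6-311+G(d,p), 19.9 kcal/mol at ωB97X-D/def2-TZVP and 17.1 kcal/mol at ωB97M-V/def2-TZVP. The blind forecast of 21.0 kcal/mol for the barrier in free energy (low modes after Grimme, 1 M) above the separated molecules at ωB97M-V/def2-TZVP//B3LYP-D3(BJ)/def2-SVP in the gas phase was 3.9 kcal/mol too high.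

Now the path itself. The path runs in one stage.

I go to the carbon side of the ring. The finished ring has C9-C1 measuring 1.44 Å at the product end of the path, and the saddle point has C9-C1 measuring 2.40 Å at the transition state. The forecast of 2.25 Å for C9-C1 was 0.15 Å too short, which counts as a hit.

Then the sulfur side. The finished ring has S2-C3 measuring 1.72 Å at the product end of the path, and the saddle point has S2-C3 measuring 2.75 Å at the transition state. The forecast of 2.35 Å for S2-C3 was 0.40 Å too short.

How far have the bonds come? Charges are IAO charges and bond orders are Wiberg bond orders in the IAO basis, at B3LYP-D3(BJ)/def2-SVP. The optimised saddle point carries C9-C1 with a bond order of 0.20 at the transition state and S2-C3 with a bond order of 0.22. The two multiple bonds stand at this point with C9-N7 with a bond order of 2.19 and C1-C3 with a bond order of 2.64.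

I put each new bond on its own scale. C9-C1 has covered 16% of the way to its product bond order. S2-C3 has covered 17% of the way to its product bond order. On average the two forming bonds stand at 17% of their change in bond order.

The blind forecast that the transition state would be early holds: the saddle point is early.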